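`COC(=O)[CH2:3][CH2:5][Se@@:4](C)=[O:2]>>COC(=O)[CH:3]=[CH2:5].C[Se:4][OH:2]` Of the selenium atom of the selenoxide group and the carbon atoms of the chain beside it, whose charge changes most toward negative on the way to the transition state?

The starting material `COC(=O)[CH2:3][CH2:5][Se@@:4](C)=[O:2]` is a methyl ester whose chain ends in a methyl selenoxide group. It splits into the acrylate `COC(=O)[CH:3]=[CH2:5]` and the selenium fragment `C[Se:4][OH:2]`. H3-O2 forms, while H3-C3 and C5-Se4 break, and the reacting atoms form a ring of five atoms at the transition state. In the calculation, where the path ends, the product molecules lie side by side in one complex.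

Reactant end of the path, transition state, product end: in that order, the named atoms' IAO charges, at B3LYP-D3(BJ)/def2-SVP, in e: H3 0.16, 0.25, 0.34; C3 -0.29, -0.35, -0.19; C5 -0.40, -0.29, -0.24; Se4 1.09, 0.82, 0.39; O2 -0.88, -0.71, -0.66. Se4 is the selenium of the selenoxide group, bonded to a methyl group, to the chain and to oxygen, and among the named atoms Se4 has become more negative by 0.27 e on the way to the transition state, more than any other. O2 is the oxygen drawn with a double bond to that selenium, and the largest shift toward positive charge among the named atoms on the way to the transition state is O2's: 0.17 e.

The Wiberg bond orders (IAO basis, at B3LYP-D3(BJ)/def2-SVP) of the bonds that change, again at the reactant end of the path, the transition state and the product end: H3-O2 0.00, 0.44, 0.85; H3-C3 0.93, 0.44, 0.01; C5-Se4 0.84, 0.59, 0.01; C3-C5 1.03, 1.25, 1.91; Se4-O2 1.20, 1.08, 0.90. H3-C3 is the bond from the carbon next to the ester carbonyl to the hydrogen that ends up on oxygen, C5-Se4 is the bond that ties the chain to selenium, and of the bonds that form or break, H3-C3, which breaks, has come furthest at the transition state, 54% of its change in bond order, and C5-Se4, which breaks, least, 30%. H3-C3 and H3-O2 make up 50% and 50% of the stretching of the three forming and breaking bonds in the transition state's imaginary mode (1263i cm-1): the largest shares. The Wiberg orders of an atom's own changing bonds, summed at the reactant end of the path, then at the transition state, then at the product end: Se4 (C5-Se4 and Se4-O2): 2.04, 1.67, 0.91, with a value at the transition state that is neither its lowest nor its highest by as much as 0.10; O2 (H3-O2 and Se4-O2): 1.20, 1.52, 1.75, with a value at the transition state that is neither its lowest nor its highest by as much as 0.10.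

For the splitting of the selenoxide into acrylate and selenium fragment the computed result is a barrier of 21.0 kcal/mol in electronic energy above the reactant at its lowest located minimum at ωB97M-V/def2-TZVP//B3LYP-D3(BJ)/def2-SVP in the gas phase.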